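`N[c:2]1o[cH:9][cH:5][c:7]1N`

An amino group sits on C2, the ring carbon next to oxygen, another on the adjacent C7, and one hydrogen on each of C5 and C9, in the reaction `N[c:2]1o[cH:9][cH:5][c:7]1N>>N[C:2]12O[CH:9]1[CH:5]=[C:7]2N`. The steps of one class all share one pattern of changing bonds between the same elements; in this step a carbon-carbon bond forms, an aromatic carbon-carbon bond becomes a double bond, two aromatic carbon-carbon bonds become single bonds and two aromatic carbon-oxygen bonds become single bonds; the members are steps that start from one molecule, taken from a public data set and computed anew. For the class it counts which bonds change and which of them share an atom, nothing else in the molecule; no member has more than 10 non-hydrogen atoms. The reactant is a furan, a five-membered ring of one oxygen and four carbons, and reactant and product are isomers. In one Kekulé form of the ring, the double bonds run C2-C7 and C9-C5, with C7-C5 single between them. C2 and C9 are the two carbons attached to the ring oxygen, and each has three neighbours in the reactant. The new bond C2-C9 forms across the ring. C2-C7 drops to a single bond, C9-C5 drops to a single bond, and C7-C5 rises to a double bond. The product is a bicyclic molecule: a three-membered ring of C2, C9 and the oxygen shares the new bond with a four-membered ring of C2, C7, C5 and C9. C2 now bears the amino group, the oxygen, C7 and C9, all on single bonds, while C9 bears the oxygen, C2, C5 and its hydrogen. The double bond of the four-membered ring carries an amino group at C7 and a hydrogen at C5. Both barriers count from the minimum at the reactant end of the path, at B3LYP-D3(BJ)/def2-SVP, with geometries and harmonic frequencies of that level, as an ideal gas at 298.15 K and 1 atm; in this class one molecule passes through the saddle point. A Gibbs free energy of activation adds to the electronic barrier the changes in zero-point energy, thermal enthalpy and, times minus the temperature, entropy. In free energy the barrier of this step reads 86.5 kcal/mol, in electronic energy 89.8 kcal/mol: they differ by the correction, -3.3 kcal/mol. -0.5 kcal/mol is the entropy term by itself: translation and nearly all rotation of the single molecule carry through to the saddle point unchanged. In the 57 steps counted for this class the median correction is -2.7 kcal/mol, four in five from -3.5 kcal/mol to -1.8 kcal/mol; this step's correction lies inside that range. On a further step of the class take 2.7 kcal/mol off the electronic barrier and keep a margin of 0.9 kcal/mol: that held in at least four of five counted steps. For this step the median correction gives 87.1 kcal/mol, the computed barrier 86.5 kcal/mol: a gap of 0.6 kcal/mol, inside the margin.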